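`C/[N:4]=[C:5](N)/[C:7](C)=[C:3](/C)N`

Which bonds between C3, N4, C5 and C7 have to be made and changed in the step `C/[N:4]=[C:5](N)/[C:7](C)=[C:3](/C)N>>C[N:4]1[C:5](N)=[C:7](C)[C:3]1(C)N`? The steps of its class are taken from two public data sets and computed anew: those in which the same pattern of bonds between the same elements forms, breaks and changes in order.

One bond has to be made, C3-N4, and three bonds among the same atoms change their order; no bond breaks. The reactant `C/[N:4]=[C:5](N)/[C:7](C)=[C:3](/C)N` is a single open-chain molecule, neutral as drawn, and its reacting atoms lie along the chain in the sequence N4, C5, C7, C3. C5-N4 and C7-C3 are drawn as double bonds, and C5-C7, the link between them, is drawn as a single bond. N4 stands at one end of this stretch and carries a methyl group. C5 carries an amino group. C7 carries a methyl group. C3 stands at the other end and carries a methyl group and an amino group. The two ends, N4 and C3, have no bond to each other in the reactant.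

The step joins these two ends: C3-N4 forms. C7-C3 drops to a single bond, C5-C7 rises to a double bond, and C5-N4 drops to a single bond. At the saddle point the reacting atoms form a ring of four atoms. Every substituent stays on its atom, and every hydrogen stays where it is drawn, so reactant and product are isomers.

What is new in the product `C[N:4]1[C:5](N)=[C:7](C)[C:3]1(C)N` is a four-membered ring. In it N4 bears its methyl group and single bonds to C3 and C5, C5 bears its amino group and a double bond to C7, C7 bears its methyl group, and C3 bears its methyl and amino groups beside its two ring bonds.

Both barriers are electronic energies in the gas phase, counted from the minimum at the reactant end of the path, on geometries from B3LYP-D3(BJ)/def2-SVP. This step's barrier reads 46.8 kcal/mol at B3LYP/def2-SVP and 46.5 kcal/mol at B3LYP-D3(BJ)/def2-SVP, a move by -0.3 kcal/mol. The 261 steps of its class computed alike show -0.1 kcal/mol in the median for that change, eight of ten between -0.7 kcal/mol and +0.4 kcal/mol: this step lies inside that span. A small median move, -0.1 kcal/mol: what counts on a next step of this class computed alike is the allowance, 0.6 kcal/mol around the barrier at B3LYP/def2-SVP with the median added: it held in eight of ten or more of these steps. This step's own sum, 46.7 kcal/mol, misses its barrier at B3LYP-D3(BJ)/def2-SVP by 0.2 kcal/mol: within the allowance; with nothing added the two barriers lie 0.3 kcal/mol apart; this step is itself among the 261 steps counted.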